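`FC(F)[CH2:3]/[CH:7]=[CH:10]\[CH:1]=[CH:8]/[CH:2]=[CH2:9]`

A difluoromethyl group sits on C3, the saturated carbon that carries H3, and the far end of the chain, C9, is a bare methylene: `FC(F)[CH2:3]/[CH:7]=[CH:10]\[CH:1]=[CH:8]/[CH:2]=[CH2:9]>>FC(F)/[CH:3]=[CH:7]/[CH:10]=[CH:1]\[CH:8]=[CH:2]/[CH3:9]`. Between these two ends run C7, C10, C1, C8 and C2. The bond H3-C9 forms and H3-C3 breaks; C3-C7, C10-C1 and C8-C2 rise to double bonds, while C7-C10, C1-C8 and C2-C9 drop to single bonds. The step drawn here, read from left to right, is a [1,7]-sigmatropic hydrogen shift.

From the structures one would expect the cis double bonds of the reactant to let the chain coil, so that C3 and C9 could approach each other. The forecaster reasoned that the hydrogen should leave C3 with some hydridic character, and it expected the electron-poor carbon to raise the barrier slightly. The forecaster argued that the double bonds of the product should be more substituted and better stabilised, and it concluded that the product should lie downhill.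

Barriers are counted from the reactant at its lowest located minimum; unless something else is named they are given in electronic energy, in the gas phase, at ωB97M-V/def2-TZVP//B3LYP-D3(BJ)/def2-SVP. For this step the calculation gives a 28.3 kcal/mol barrier in electronic energy above the reactant at its lowest located minimum at ωB97M-V/def2-TZVP//B3LYP-D3(BJ)/def2-SVP in the gas phase. The blind forecast of 24.0 kcal/mol for the barrier in electronic energy above the reactant at its lowest located minimum at ωB97M-V/def2-TZVP//B3LYP-D3(BJ)/def2-SVP in the gas phase came out 4.3 kcal/mol too low.

The count can also begin elsewhere. The same saddle point then carries a 22.6 kcal/mol barrier in electronic energy above the minimum at the reactant end of the path at ωB97M-V/def2-TZVP//B3LYP-D3(BJ)/def2-SVP in the gas phase.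

Now the level of theory. On the geometries optimised at B3LYP-D3(BJ)/def2-SVP, the saddle point's and those of the minima on both sides, the barrier in electronic energy above the reactant at its lowest located minimum in the gas phase comes to 21.8 kcal/mol at B3LYP-D3(BJ)/def2-SVP, 26.4 kcal/mol at M06-2X/6-311+G(d,p), 20.1 kcal/mol at PBE0-D3(BJ)/def2-SVP, 26.1 kcal/mol at ωB97X-D/def2-TZVP and 28.3 kcal/mol at ωB97M-V/def2-TZVP. Each of these values can be set against the first one, which belongs to the level of the geometries. In electronic energy in the gas phase, the change from B3LYP-D3(BJ)/def2-SVP to M06-2X/6-311+G(d,p)//B3LYP-D3(BJ)/def2-SVP raises the barrier, counted from the reactant at its lowest located minimum, by 4.7 kcal/mol; in electronic energy in the gas phase, the change from B3LYP-D3(BJ)/def2-SVP to ωB97X-D/def2-TZVP//B3LYP-D3(BJ)/def2-SVP raises the barrier, counted from the reactant at its lowest located minimum, by 4.3 kcal/mol. The third case runs the other way: in electronic energy in the gas phase, the change from B3LYP-D3(BJ)/def2-SVP to PBE0-D3(BJ)/def2-SVP//B3LYP-D3(BJ)/def2-SVP lowers the barrier, counted from the reactant at its lowest located minimum, by 1.7 kcal/mol.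

What remains is where the step leads. It closes on a reaction energy of -1.8 kcal/mol in electronic energy between the minima at the two ends of the path at ωB97M-V/def2-TZVP//B3LYP-D3(BJ)/def2-SVP in the gas phase, and the calculation also holds a reaction energy of -2.8 kcal/mol in electronic energy between the minima at the two ends of the path at B3LYP-D3(BJ)/def2-SVP in the gas phase. The last figure is a reaction energy of -0.6 kcal/mol in electronic energy between the separate, relaxed molecules of the two sides at ωB97M-V/def2-TZVP//B3LYP-D3(BJ)/def2-SVP in the gas phase. The blind forecast of -4.0 kcal/mol for the reaction energy in electronic energy between the separate, relaxed molecules of the two sides at ωB97M-V/def2-TZVP//B3LYP-D3(BJ)/def2-SVP in the gas phase came out 3.4 kcal/mol too low.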